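Student: What happens, bond by bond, in this reaction: `FC(F)(F)[C:6]#[N+:9][O-:3].C1CC[C:7](=[S:2])C1>>FC(F)(F)[C:6]1=[N:9][O:3][C:7]2(CCCC2)[S:2]1`?

Tutor: Start with the bonds that have to be made, C6-S2 and O3-C7. Two drawn bonds change as well: C6-N9 is triple on the left and double on the right, and S2-C7 drops to a single bond.

Now read the partners one at a time. In `FC(F)(F)[C:6]#[N+:9][O-:3]` a chain runs from C6, which carries the trifluoromethyl group, through N9 to O3, with a formal positive charge on N9 and a formal negative charge on O3. In `C1CC[C:7](=[S:2])C1` S2 is doubly bonded to C7, and C7 is a member of a saturated carbon ring with four methylene groups. The atoms C6 and O3 are the two ends of the chain, and C7 and S2 are the two ends of the double bond, so C6 has to join S2 and O3 has to join C7.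

Then look at the right-hand side. In `FC(F)(F)[C:6]1=[N:9][O:3][C:7]2(CCCC2)[S:2]1` the atoms C6, N9, O3, C7 and S2 make up a new ring, and C7 is shared between that ring and the old carbon ring. The formal charges on N9 and O3 are gone. Every atom of both partners reappears here, and the trifluoromethyl group and the methylene groups ride along as drawn.

The step drawn here, read from left to right, is a 1,3-dipolar cycloaddition of a nitrile oxide to a thiocarbonyl group.

To walk along the path we need a calculation, and with it a convention. Energies are given in electronic energy at B3LYP-D3(BJ)/def2-SVP in the gas phase, unless something else is named, and a barrier is counted from the complex of the two partners. Bond orders are Wiberg bond orders in the IAO basis and charges are IAO charges.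

Keep your eye on two pairs of atoms, C6 with S2 and O3 with C7. At 1% of the stretch of the path in which the bonds change the electronic energy at B3LYP-D3(BJ)/def2-SVP in the gas phase is 4.1 kcal/mol above the complex of the two partners, with C6-S2 at 2.72 Å (bond order 0.08), O3-C7 at 2.98 Å (0.03).

Where does the transition state lie? The transition state comes at 28% of the stretch of the path in which the bonds change.

How high does that saddle point stand? In the calculation the climb comes out as a 7.6 kcal/mol barrier in electronic energy above the complex of the two partners at B3LYP-D3(BJ)/def2-SVP in the gas phase. Beside it stands a 9.8 kcal/mol barrier in electronic energy above the complex of the two partners at ωB97M-V/def2-TZVP//B3LYP-D3(BJ)/def2-SVP in the gas phase.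

How far have the bond changes come at that saddle point? Judged by how far the bond changes have come at the transition state, 22% on average (under 40% early, over 60% late), the transition state is early; the per cent of the stretch says where it lies on the way, which is another measure.

Which of the two new bonds has come further there? At the transition state, C6-S2 is further along than O3-C7.

And do the two new bonds change together or one after the other? Along the path O3-C7 lags behind C6-S2. C6-S2 reaches half of its change at 40% of the stretch of the path in which the bonds change, and O3-C7 reaches half of its change at 67% of that stretch. Along the path the bonds change in one stage.

Back to C6-S2 and O3-C7 once more. At 51% of the stretch of the path in which the bonds change the electronic energy at B3LYP-D3(BJ)/def2-SVP in the gas phase is 1.7 kcal/mol above the complex of the two partners, with C6-S2 at 2.04 Å (bond order 0.70), O3-C7 at 2.42 Å (0.31).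

The point at 51% of that stretch is not the path's end: its energy stands 36.8 kcal/mol above the minimum at the product end of the path. The calculation gives a -35.1 kcal/mol reaction energy in electronic energy between the minima at the two ends of the path at B3LYP-D3(BJ)/def2-SVP in the gas phase. With the geometries unchanged, a better level, ωB97M-V/def2-TZVP, gives this step a reaction energy of -46.2 kcal/mol.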